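`COC(OC)/C(C)=[C:1]1/[CH2:4][C:9](=O)[O:3]1`

Take the two bonds that have to break, C4-C1 and C9-O3, and find them in the reaction as drawn: `COC(OC)/C(C)=[C:1]1/[CH2:4][C:9](=O)[O:3]1>>COC(OC)C(C)=[C:1]=[O:3].O=[C:9]=[CH2:4]`. As drawn, from left to right, this step is a [2+2] cycloreversion of a 4-alkylidene beta-lactone to two ketenes.

What does the reactant look like? It has a ring of four atoms: C1, C4, C9 and O3. Go round it with me. C1 is joined to C4 and to O3, and it carries a double bond to a carbon atom outside the ring. C4 is a methylene carbon between C1 and C9. C9 is a carbonyl carbon, with its carbonyl oxygen outside the ring and its other ring bond going to O3. O3 bridges C9 and C1.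

And what stands on that outer carbon? You find two groups there: a methyl group, and a carbon bearing two methoxy groups and one hydrogen. None of their bonds changes in this reaction.

Which ring bonds remain? C4 stays joined to C9, and O3 stays joined to C1. The two bonds you started with, C4-C1 and C9-O3, lie opposite each other in the ring, and both break, so the ring comes apart into two molecules. No pair of atoms that stood apart in the reactant becomes bonded.

What is new, then? C4-C9 rises to a double bond, and O3-C1 rises to a double bond. C1 now bears two double bonds, one to O3 and one to the outer carbon. C9 also bears two, one to its carbonyl oxygen and one to C4. One product, `COC(OC)C(C)=C=O`, keeps the methyl group and the carbon with the two methoxy groups; the other is `[CH2:4]=[C:9]=O`, with its two hydrogens on C4.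

Counted from the reactant at its lowest located minimum; in this class one molecule passes through the saddle point; all at B3LYP-D3(BJ)/def2-SVP in the gas phase, the geometries and harmonic frequencies too. Zero-point energy is what a molecule's vibrations keep at absolute zero; a barrier takes in its change from starting point to saddle point. In electronic energy 51.5 kcal/mol, with zero-point energy 48.7 kcal/mol: this reaction's correction comes to -2.8 kcal/mol. 55 reactions counted for the class: a median correction of -2.8 kcal/mol, four in five between -3.1 kcal/mol and -2.6 kcal/mol. Among these reactions a correction of -2.8 kcal/mol brought the electronic barrier to the one with zero-point energy, within a margin of 0.3 kcal/mol, in at least four cases in five. Here: 48.7 kcal/mol with the median correction, 48.7 kcal/mol by the calculation: 0.0 kcal/mol apart, inside the margin.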